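`C[C@:6]1([N+](=O)[O-])[CH:5]=[CH:7][CH2:2]1`

A methyl group and a nitro group sit on C6, a ring carbon of the reactant that carries no hydrogen, and C6 is the one stereocentre drawn in the molecule. The step as drawn is `C[C@:6]1([N+](=O)[O-])[CH:5]=[CH:7][CH2:2]1>>C/[C:6]([N+](=O)[O-])=[CH:5]/[CH:7]=[CH2:2]`. As drawn, from left to right, this step is an electrocyclic ring opening of a cyclobutene.

The reactant `C[C@:6]1([N+](=O)[O-])[CH:5]=[CH:7][CH2:2]1` has a four-membered carbocycle made up of C6, C5, C7 and C2. C5 and C7 each bear one hydrogen and share the only carbon-carbon double bond of the ring. C5 is the alkene carbon bonded to C6, and C7 is the alkene carbon bonded to C2. C2 is a methylene carbon, bonded to C7 and C6, and it bears nothing beyond its two hydrogens. The nitro group is attached to C6 through its nitrogen, which carries a formal positive charge, and one of its two oxygens carries a formal negative charge. Both groups on C6 remain attached to that atom on each side of the arrow.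

Four bonds of the ring change. C6-C2 breaks, which opens the ring. C6-C5 rises to a double bond, C7-C2 rises to a double bond, and C5-C7 drops to a single bond. The reaction joins no pair of atoms that was unbonded in the reactant. The product `[CH2:2]=[CH:7]/[CH:5]=[C:6](/C)[N+](=O)[O-]` is an open-chain diene. In it C6 is an alkene carbon bearing the nitro and methyl groups, C2 is a methylene end, and the methyl group and C7 stand on opposite sides of C6-C5 as drawn.

Electronic energies in the gas phase, barriers from the reactant at its lowest located minimum; both levels on geometries from B3LYP-D3(BJ)/def2-SVP. The barrier of this step: 35.9 kcal/mol at B3LYP/def2-SVP; 35.4 kcal/mol at B3LYP-D3(BJ)/def2-SVP; the move, -0.5 kcal/mol. For that change the class's median is -0.7 kcal/mol over 208 steps computed alike; eight of ten lie between -1.0 kcal/mol and +0.1 kcal/mol; this step lies inside that span. A next step of this class computed alike: its barrier at B3LYP/def2-SVP plus the class's median, give or take 0.8 kcal/mol, is what to expect at B3LYP-D3(BJ)/def2-SVP: it held in eight of ten or more of these steps. For this step too the sum came within the allowance: 35.2 kcal/mol, 0.2 kcal/mol from its barrier at B3LYP-D3(BJ)/def2-SVP.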